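Question: what number is meant by the barrier of the rearrangement `CC(=O)N(C)[C:3]([CH2:9][O:2][CH:7]=[CH2:8])=[CH2:5]>>CC(=O)N(C)[C:3](=[CH2:9])[CH2:5][CH2:8][CH:7]=[O:2]`, and how does it depend on the way it is quoted?

Read the structures as drawn. In `[CH2:8]=[CH:7][O:2][CH2:9][C:3](=[CH2:5])N(C)C(C)=O` the oxygen O2 joins the vinyl carbon C7 to the methylene C9. C9 is bonded to C3, and C3 carries the terminal methylene C5 and the nitrogen of the acetyl-methyl-amino group. The bond C8-C5 forms and O2-C9 breaks. C7-O2 rises to a double bond, as does C9-C3, while C8-C7 drops to a single bond, and C3-C5 drops to a single bond. The reacting atoms form a ring of six atoms at the transition state, in a chair shape, and the product is the aldehyde `C=C(CCC=O)N(C)C(C)=O`.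

The forecaster reasoned that the unsubstituted ether pays for partly breaking a carbon-oxygen bond while the new carbon-carbon bond is still weak. It reasoned that positive character should build on the allyl side. The nitrogen on C3 was expected to donate there and to ease the climb somewhat, with the acetyl group expected to blunt that help; counting on that donation was probably a mistake, as C3 is the middle carbon of the allyl unit, where an allyl cation's empty orbital has a node. For the reaction energy the forecaster reasoned that a strong carbonyl group would be gained, and it thought that the conjugation of nitrogen with the neighbouring double bond would cancel between the two sides.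

The convention comes before any energy: unless something else is named, an energy here is an electronic energy at ωB97M-V/def2-TZVP on geometries from B3LYP-D3(BJ)/def2-SVP in the gas phase, and a barrier is counted from the reactant at its lowest located minimum. For this saddle point the calculation finds a 33.9 kcal/mol barrier in electronic energy above the reactant at its lowest located minimum at ωB97M-V/def2-TZVP//B3LYP-D3(BJ)/def2-SVP in the gas phase. On the height of the climb: the blind forecast of 27.0 kcal/mol for the barrier in electronic energy above the reactant at its lowest located minimum at ωB97M-V/def2-TZVP//B3LYP-D3(BJ)/def2-SVP in the gas phase came out 6.9 kcal/mol too low. The blind forecast of -18.0 kcal/mol for the reaction energy in electronic energy between the separate, relaxed molecules of the two sides at ωB97M-V/def2-TZVP//B3LYP-D3(BJ)/def2-SVP in the gas phase came out 0.6 kcal/mol too high, which counts as a hit.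

Now the kind of energy. Adding the zero-point term yields a 32.9 kcal/mol barrier in electronic energy with zero-point energy above the reactant at its lowest located minimum at ωB97M-V/def2-TZVP//B3LYP-D3(BJ)/def2-SVP in the gas phase. Thermal terms then lead to a 32.2 kcal/mol barrier in enthalpy above the reactant at its lowest located minimum at ωB97M-V/def2-TZVP//B3LYP-D3(BJ)/def2-SVP in the gas phase. The free energy of activation is the free energy of the saddle point minus that of the reactant, with thermal and entropy terms included. Quoted that way, the same saddle point has a 34.6 kcal/mol barrier in free energy (harmonic, 1 M) above the reactant at its lowest located minimum at ωB97M-V/def2-TZVP//B3LYP-D3(BJ)/def2-SVP in the gas phase. With the other treatment of the low modes it has a 33.9 kcal/mol barrier in free energy (low modes after Grimme, 1 M) above the reactant at its lowest located minimum at ωB97M-V/def2-TZVP//B3LYP-D3(BJ)/def2-SVP in the gas phase.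

Next the level of theory: on the geometries optimised at B3LYP-D3(BJ)/def2-SVP, the saddle point's and those of the minima on both sides, the barrier in electronic energy above the reactant at its lowest located minimum in the gas phase comes to 28.8 kcal/mol at B3LYP-D3(BJ)/def2-SVP, 33.8 kcal/mol at M06-2X/6-31G(d), 30.2 kcal/mol at PBE0-D3(BJ)/def2-TZVP, 34.4 kcal/mol at ωB97X-D/def2-TZVP and 33.9 kcal/mol at ωB97M-V/def2-TZVP. As for a surrounding medium, going from the gas phase to the SMD (solvation model based on density) continuum model of acetonitrile at B3LYP-D3(BJ)/def2-SVP, in electronic energy, lowers the barrier, counted from the reactant at its lowest located minimum, by 1.2 kcal/mol, and going from the gas phase to the SMD (solvation model based on density) continuum model of toluene at B3LYP-D3(BJ)/def2-SVP, in electronic energy, moves the barrier, counted from the reactant at its lowest located minimum, by 0.9 kcal/mol, which counts as about the same.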